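`C/[CH:9]=[N+:6](/C)[O-:3].CCC[C:1]#[N:4]`

The bonds to make are C9-N4 and O3-C1, and the drawing to read them from is `C/[CH:9]=[N+:6](/C)[O-:3].CCC[C:1]#[N:4]>>CCC[C:1]1=[N:4][C@@H:9](C)[N:6](C)[O:3]1`. As drawn, from left to right, this step is a 1,3-dipolar cycloaddition of a nitrone to a nitrile.

Take the partners one at a time. The nitrone is `C/[CH:9]=[N+:6](/C)[O-:3]`. Its carbon end, C9, carries one methyl group and one hydrogen and is double-bonded to N6. N6 bears the second methyl group and the formal positive charge, and a single bond joins it to O3, which bears the formal negative charge and nothing else. That gives a chain of three atoms, C9, N6 and O3, with carbon at one end and oxygen at the other.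

The nitrile is `CCC[C:1]#[N:4]`. Its carbon, C1, carries a straight propyl chain and is triple-bonded to N4, and N4 is the bare end of the molecule. Both ends of the nitrone chain have to find a partner in that triple bond. The pairing is worth drawing with care: C9 bonds to the nitrile nitrogen, N4, and O3 bonds to the nitrile carbon, C1.

Nothing has to be broken outright. No atom leaves, and every atom of both molecules turns up in the product. C9-N6 drops to a single bond, N4-C1 drops to a double bond, and N6-O3 is drawn single on both sides of the arrow.

The product, `CCC[C:1]1=[N:4][C@@H:9](C)[N:6](C)[O:3]1`, has a new ring of five atoms, closed by the two new bonds. C1 now bears O3 beside its propyl chain, C9 is a stereocentre drawn with one definite hand, and the formal charges are gone.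

Geometries from B3LYP-D3(BJ)/def2-SVP; on them electronic energies in the gas phase, barriers from the separated molecules. 16.2 kcal/mol at B3LYP/def2-SVP, 10.0 kcal/mol at B3LYP-D3(BJ)/def2-SVP: this step's barrier moves by -6.2 kcal/mol between the two. Among the 49 steps of its class computed alike the median move is -6.4 kcal/mol; between -7.1 kcal/mol and -5.6 kcal/mol lie eight of ten: this step lies inside that span. Add the class's median to a barrier at B3LYP/def2-SVP: in eight of ten or more of these steps the sum lay within 0.8 kcal/mol of the barrier at B3LYP-D3(BJ)/def2-SVP; on a next step of the class allow for as much. For this step too the sum came within the allowance: 9.8 kcal/mol, 0.2 kcal/mol from its barrier at B3LYP-D3(BJ)/def2-SVP; without the median added the miss is 6.2 kcal/mol; this step is itself among the 49 steps counted.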